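Let us put the step on the board: `[CH:5]#[N+:8][CH2-:1].COC[CH:3]=[C:9](C)C>>COC[C@@H:3]1[CH:5]=[N:8][CH2:1][C:9]1(C)C`. On the left, C5 carries one hydrogen, C1 is a methylene end with the formal negative charge, and N8 between them bears the formal positive charge. On the alkene, C3 carries one hydrogen and a methoxymethyl group, while C9 carries two methyl groups. C5-C3 and C1-C9 are the new bonds, C3-C9 drops to a single bond, C5-N8 drops to a double bond, and the product as drawn has a five-membered ring. As drawn, from left to right, this step is a 1,3-dipolar cycloaddition of a nitrile ylide to an alkene.

What do we want to know? We ask how high the barrier of this step is, and what value it takes at each of several levels. The saddle point and the minima on both sides are optimised at B3LYP-D3(BJ)/def2-SVP, and every other level we write up here is a single point on those geometries. Unless something else is named, an energy here is an electronic energy at B3LYP-D3(BJ)/def2-SVP in the gas phase and a barrier is counted from the separated molecules.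

We begin with the level of the geometries. The calculation gives a barrier of 8.3 kcal/mol at B3LYP-D3(BJ)/def2-SVP in the gas phase, in electronic energy, above the separated molecules. For the whole step, we write down a -69.5 kcal/mol reaction energy at B3LYP-D3(BJ)/def2-SVP in the gas phase, in electronic energy, between the separate, relaxed molecules of the two sides.

Now we leave the functional alone and swap the basis set. What values do we write in the next row? The step has a barrier of 7.5 kcal/mol at B3LYP-D3(BJ)/6-31G(d)//B3LYP-D3(BJ)/def2-SVP in the gas phase, in electronic energy, above the separated molecules. Beside it goes a -71.9 kcal/mol reaction energy at B3LYP-D3(BJ)/6-31G(d)//B3LYP-D3(BJ)/def2-SVP in the gas phase, in electronic energy, between the separate, relaxed molecules of the two sides. Going from B3LYP-D3(BJ)/def2-SVP to B3LYP-D3(BJ)/6-31G(d)//B3LYP-D3(BJ)/def2-SVP, in electronic energy in the gas phase, moves the barrier, counted from the separated molecules, by 0.8 kcal/mol: the two values count as about the same.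

Next we return to the basis set we started with and change the functional. What is the barrier in this row? On the same geometries, the step comes to a barrier of 10.9 kcal/mol at ωB97X-D/def2-SVP//B3LYP-D3(BJ)/def2-SVP in the gas phase, in electronic energy, above the separated molecules. The two sides of the step are separated by a -78.7 kcal/mol reaction energy at ωB97X-D/def2-SVP//B3LYP-D3(BJ)/def2-SVP in the gas phase, in electronic energy, between the separate, relaxed molecules of the two sides. Going from B3LYP-D3(BJ)/def2-SVP to ωB97X-D/def2-SVP//B3LYP-D3(BJ)/def2-SVP, in electronic energy in the gas phase, raises the barrier, counted from the separated molecules, by 2.6 kcal/mol.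

We stay with that functional and change the basis set once more. The step now has a barrier of 13.5 kcal/mol at ωB97X-D/def2-TZVP//B3LYP-D3(BJ)/def2-SVP in the gas phase, in electronic energy, above the separated molecules. Next to it we note a -73.5 kcal/mol reaction energy at ωB97X-D/def2-TZVP//B3LYP-D3(BJ)/def2-SVP in the gas phase, in electronic energy, between the separate, relaxed molecules of the two sides. Going from B3LYP-D3(BJ)/def2-SVP to ωB97X-D/def2-TZVP//B3LYP-D3(BJ)/def2-SVP, in electronic energy in the gas phase, raises the barrier, counted from the separated molecules, by 5.2 kcal/mol.

One row remains on the board, with another functional on that same basis set. What goes into it? The step has a barrier of 11.7 kcal/mol at ωB97M-V/def2-TZVP//B3LYP-D3(BJ)/def2-SVP in the gas phase, in electronic energy, above the separated molecules. The row also takes a -75.9 kcal/mol reaction energy at ωB97M-V/def2-TZVP//B3LYP-D3(BJ)/def2-SVP in the gas phase, in electronic energy, between the separate, relaxed molecules of the two sides. Going from B3LYP-D3(BJ)/def2-SVP to ωB97M-V/def2-TZVP//B3LYP-D3(BJ)/def2-SVP, in electronic energy in the gas phase, raises the barrier, counted from the separated molecules, by 3.4 kcal/mol.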